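Take this step: `CC(C)(C)[C:1]#[N+:7][S-:9].CS[CH:3]=[CH2:5]>>CS[C@@H:3]1[C:1](C(C)(C)C)=[N:7][S:9][CH2:5]1`.

Which bonds have to be made, and which have to change? C1-C3 forms and S9-C5 forms, so two new bonds appear, and no bond breaks outright. C1-N7 goes from a triple bond as drawn to a double bond, and C3-C5 drops to a single bond. Count the atoms C1, N7, S9, C5 and C3 and you have the five-membered ring of the product, with the tert-butyl group on C1 and the methylthio group on C3. As drawn, from left to right, this step is a 1,3-dipolar cycloaddition of a nitrile sulfide to an alkene.

Where do the energies come from? The saddle point and the minima on both sides were optimised at B3LYP-D3(BJ)/def2-SVP, and every other level you meet today is a single point on those geometries. Two questions are open for you now. How high is the barrier at each level? And how far does that number differ from level to level?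

The level is B3LYP-D3(BJ)/def2-SVP in the gas phase and the energies are given in electronic energy, unless something else is named; a barrier is counted from the separated molecules. On that footing the step has a barrier of 5.2 kcal/mol in electronic energy above the separated molecules at B3LYP-D3(BJ)/def2-SVP in the gas phase. Keep the structures and change the level, and you get a barrier of 9.9 kcal/mol in electronic energy above the separated molecules at M06-2X/6-31G(d)//B3LYP-D3(BJ)/def2-SVP in the gas phase. Next you read a barrier of 8.2 kcal/mol in electronic energy above the separated molecules at PBE0-D3(BJ)/def2-TZVP//B3LYP-D3(BJ)/def2-SVP in the gas phase. Now take three basis sets in turn. The first gives a barrier of 9.9 kcal/mol in electronic energy above the separated molecules at ωB97X-D/def2-SVP//B3LYP-D3(BJ)/def2-SVP in the gas phase. The second gives a barrier of 12.1 kcal/mol in electronic energy above the separated molecules at ωB97X-D/6-311+G(d,p)//B3LYP-D3(BJ)/def2-SVP in the gas phase. The third gives a barrier of 13.6 kcal/mol in electronic energy above the separated molecules at ωB97X-D/def2-TZVP//B3LYP-D3(BJ)/def2-SVP in the gas phase.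

And the reaction energy, from the two reactants to the ring? Begin again with the geometry's own level, where you find a -43.3 kcal/mol reaction energy in electronic energy between the separate, relaxed molecules of the two sides at B3LYP-D3(BJ)/def2-SVP in the gas phase. In the same order, you have a -46.8 kcal/mol reaction energy in electronic energy between the separate, relaxed molecules of the two sides at M06-2X/6-31G(d)//B3LYP-D3(BJ)/def2-SVP in the gas phase. Then comes a -48.1 kcal/mol reaction energy in electronic energy between the separate, relaxed molecules of the two sides at PBE0-D3(BJ)/def2-TZVP//B3LYP-D3(BJ)/def2-SVP in the gas phase. The three basis sets bring a -48.5 kcal/mol reaction energy in electronic energy between the separate, relaxed molecules of the two sides at ωB97X-D/def2-SVP//B3LYP-D3(BJ)/def2-SVP in the gas phase. After it stands a -45.5 kcal/mol reaction energy in electronic energy between the separate, relaxed molecules of the two sides at ωB97X-D/6-311+G(d,p)//B3LYP-D3(BJ)/def2-SVP in the gas phase. The series closes with a -44.3 kcal/mol reaction energy in electronic energy between the separate, relaxed molecules of the two sides at ωB97X-D/def2-TZVP//B3LYP-D3(BJ)/def2-SVP in the gas phase.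

Now set each barrier beside the one from the geometry's own level. How far apart do they stand? Going from B3LYP-D3(BJ)/def2-SVP to M06-2X/6-31G(d)//B3LYP-D3(BJ)/def2-SVP, in electronic energy in the gas phase, raises the barrier, counted from the separated molecules, by 4.7 kcal/mol. Next, going from B3LYP-D3(BJ)/def2-SVP to PBE0-D3(BJ)/def2-TZVP//B3LYP-D3(BJ)/def2-SVP, in electronic energy in the gas phase, raises the barrier, counted from the separated molecules, by 3.0 kcal/mol. For the three basis sets, take them one at a time. Going from B3LYP-D3(BJ)/def2-SVP to ωB97X-D/def2-SVP//B3LYP-D3(BJ)/def2-SVP, in electronic energy in the gas phase, raises the barrier, counted from the separated molecules, by 4.7 kcal/mol. Then, going from B3LYP-D3(BJ)/def2-SVP to ωB97X-D/6-311+G(d,p)//B3LYP-D3(BJ)/def2-SVP, in electronic energy in the gas phase, raises the barrier, counted from the separated molecules, by 6.9 kcal/mol. And finally, going from B3LYP-D3(BJ)/def2-SVP to ωB97X-D/def2-TZVP//B3LYP-D3(BJ)/def2-SVP, in electronic energy in the gas phase, raises the barrier, counted from the separated molecules, by 8.4 kcal/mol.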